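What has to happen to the bonds in `CC(C)(C)c1ccc([S@H+:1][SiH2-:4])cc1>>CC(C)(C)c1ccc([S:1][SiH3:4])cc1`?

The bond Si4-H1 has to be made, and the bond S1-H1 has to be broken. As drawn, from left to right, this step is a shift of a hydrogen from sulfur to silicon in the Lewis adduct of a silylene with a single thiol molecule, the second half of the insertion into the S-H bond, computed in the gas phase.

On the left stands the adduct. Its benzene ring carries two groups para to each other: a tert-butyl group on one ring carbon and S1 on the opposite one. S1 is bonded to that ring carbon, to H1 and to Si4, which makes three bonds, and it bears a formal positive charge. Si4 is bonded to S1 and to two hydrogens, which also makes three bonds, and it bears a formal negative charge. The two formal charges stand on directly bonded atoms, and the adduct as a whole is neutral.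

On the right stands a molecule with no formal charge on any atom. S1 has two bonds, one to the ring carbon and one to Si4, and it carries no hydrogen. Si4 has four bonds, one to S1 and three to hydrogens, and H1 is one of those three.

One set of geometries, optimised at B3LYP-D3(BJ)/def2-SVP, serves both levels; each reaction energy is taken between the reactant and the product, each at its lowest located minimum; electronic energies in the gas phase are used throughout. For this step the calculation gives a reaction energy of -46.2 kcal/mol at B3LYP-D3(BJ)/def2-SVP and of -47.7 kcal/mol at ωB97M-V/def2-TZVP; that is a shift of -1.5 kcal/mol. Among the 141 steps counted for this class, shifts run from -2.5 kcal/mol to -0.9 kcal/mol in eight cases of ten, with a median of -1.7 kcal/mol; among those counted, this step lies inside that span. On a further step of the class, the class's rule gives that step's reaction energy at ωB97M-V/def2-TZVP as the one at B3LYP-D3(BJ)/def2-SVP less 1.7 kcal/mol, usually to within 0.8 kcal/mol (how far that span reaches from its median); it is the shift's spread that the margin measures: how near either level comes to the true value is another matter. Worked on this step, -46.2 kcal/mol less 1.7 kcal/mol makes -47.9 kcal/mol, where ωB97M-V/def2-TZVP gives -47.7 kcal/mol; the two values lie 0.2 kcal/mol apart, inside the margin; if the 1.7 kcal/mol is left out, the gap comes to 1.5 kcal/mol.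

How often such an estimate holds was counted on some computed cases of the class; for further cases it may hold less often.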